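How far does the barrier of the step `CC[C:7]1=[C:3](OC)[CH2:4][S:5](=O)(=O)[CH2:2]1>>CC[C:7]([C:3](OC)=[CH2:4])=[CH2:2].O=[S:5]=O` differ from one level of theory to another?

C4-S5 and C2-S5 are the two bonds that have to break, and no new link between separate atoms has to form. In the same step C4-C3 rises to a double bond, C7-C2 rises to a double bond, and C3-C7 drops to a single bond. As drawn, from left to right, this step is a cheletropic loss of sulfur dioxide from a 3-sulfolene to a diene.

The drawn reactant has a ring of five atoms: C7, C3, C4, S5 and C2. C7 carries the ethyl group, C3 carries the methoxy group, and S5 carries two oxygens. C4 and C2 are the two methylene carbons on either side of the sulfur. Once both bonds to S5 are gone, these two carbons are the methylene ends of the diene, and S5 leaves with its two oxygens as sulfur dioxide.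

The saddle point and the minima on both sides were optimised at B3LYP-D3(BJ)/def2-SVP, and every other level is a single point on those geometries. What remains open can be put as three questions. How far does each other level shift the barrier of this saddle point, and in which direction? How high is the barrier at each level? What reaction energy does each level give? Energies are given in electronic energy at B3LYP-D3(BJ)/def2-SVP in the gas phase, unless something else is named, and a barrier is counted from the reactant at its lowest located minimum.

The shifts come at the start, taken one functional after another and one basis set after another. In the first of the single points, set against B3LYP-D3(BJ)/def2-SVP, B3LYP-D3(BJ)/def2-TZVP//B3LYP-D3(BJ)/def2-SVP raises the barrier, counted from the reactant at its lowest located minimum, by 6.3 kcal/mol, both in electronic energy in the gas phase. With the basis set of the geometry's level kept, set against B3LYP-D3(BJ)/def2-SVP, PBE0-D3(BJ)/def2-SVP//B3LYP-D3(BJ)/def2-SVP raises the barrier, counted from the reactant at its lowest located minimum, by 6.8 kcal/mol, both in electronic energy in the gas phase. With both the functional and the basis set changed, set against B3LYP-D3(BJ)/def2-SVP, PBE0-D3(BJ)/def2-TZVP//B3LYP-D3(BJ)/def2-SVP raises the barrier, counted from the reactant at its lowest located minimum, by 12.9 kcal/mol, both in electronic energy in the gas phase. The two remaining single points also change both. For the first of them, set against B3LYP-D3(BJ)/def2-SVP, M06-2X/def2-TZVP//B3LYP-D3(BJ)/def2-SVP raises the barrier, counted from the reactant at its lowest located minimum, by 12.4 kcal/mol, both in electronic energy in the gas phase. To close the series of shifts, set against B3LYP-D3(BJ)/def2-SVP, ωB97M-V/def2-TZVP//B3LYP-D3(BJ)/def2-SVP raises the barrier, counted from the reactant at its lowest located minimum, by 14.3 kcal/mol, both in electronic energy in the gas phase.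

Now the barriers themselves, in the same order, beginning with the level of the geometry. The loss of sulfur dioxide from this ring opens the series with a barrier of 16.7 kcal/mol in electronic energy above the reactant at its lowest located minimum at B3LYP-D3(BJ)/def2-SVP in the gas phase. Next comes a barrier of 23.0 kcal/mol in electronic energy above the reactant at its lowest located minimum at B3LYP-D3(BJ)/def2-TZVP//B3LYP-D3(BJ)/def2-SVP in the gas phase. After that stands a barrier of 23.5 kcal/mol in electronic energy above the reactant at its lowest located minimum at PBE0-D3(BJ)/def2-SVP//B3LYP-D3(BJ)/def2-SVP in the gas phase. The same saddle point then has a barrier of 29.6 kcal/mol in electronic energy above the reactant at its lowest located minimum at PBE0-D3(BJ)/def2-TZVP//B3LYP-D3(BJ)/def2-SVP in the gas phase. The same reactant and saddle point carry a barrier of 29.1 kcal/mol in electronic energy above the reactant at its lowest located minimum at M06-2X/def2-TZVP//B3LYP-D3(BJ)/def2-SVP in the gas phase. The final single point of the series brings a barrier of 31.0 kcal/mol in electronic energy above the reactant at its lowest located minimum at ωB97M-V/def2-TZVP//B3LYP-D3(BJ)/def2-SVP in the gas phase.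

Now the reaction energies, again in the same order, with the ring on one side and the diene and sulfur dioxide on the other. The series begins with a reaction energy in electronic energy between the separate, relaxed molecules of the two sides at B3LYP-D3(BJ)/def2-SVP in the gas phase that comes to 5.5 kcal/mol. The next single point brings a reaction energy in electronic energy between the separate, relaxed molecules of the two sides at B3LYP-D3(BJ)/def2-TZVP//B3LYP-D3(BJ)/def2-SVP in the gas phase that comes to 11.4 kcal/mol. After it stands a reaction energy in electronic energy between the separate, relaxed molecules of the two sides at PBE0-D3(BJ)/def2-SVP//B3LYP-D3(BJ)/def2-SVP in the gas phase that comes to 17.1 kcal/mol. Then comes a reaction energy in electronic energy between the separate, relaxed molecules of the two sides at PBE0-D3(BJ)/def2-TZVP//B3LYP-D3(BJ)/def2-SVP in the gas phase that comes to 23.3 kcal/mol. The same two sides then show a reaction energy in electronic energy between the separate, relaxed molecules of the two sides at M06-2X/def2-TZVP//B3LYP-D3(BJ)/def2-SVP in the gas phase that comes to 13.8 kcal/mol. The series closes with a reaction energy in electronic energy between the separate, relaxed molecules of the two sides at ωB97M-V/def2-TZVP//B3LYP-D3(BJ)/def2-SVP in the gas phase that comes to 14.9 kcal/mol.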